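Let us start at the board with what is drawn: `COC[C@@H:1]1[C:5](=O)[CH:7]=[C:9]1OC>>COC/[CH:1]=[C:9](/OC)[CH:7]=[C:5]=O`. On the left stands a four-membered ring. Its atoms are C1, C5, C7 and C9, in that order around the ring. C1 is the one saturated ring carbon: it bears a hydrogen and a methoxymethyl group, and it is joined to C5 and to C9. On one side of C1 sits the carbonyl carbon C5, which carries the oxygen. On the other side sits C9, which bears a methoxy group and is drawn with a double bond to C7. C7 itself bears a hydrogen and links C9 back to C5.

On the right there is no ring. A chain runs from the methoxymethyl group through C1, C9 and C7 to C5, and C5 now stands between two double bonds, one to C7 and one to its oxygen. Both substituents stay on their carbons. Reading the two sides against each other, C5-C1 breaks, C5-C7 rises to a double bond, C9-C1 rises to a double bond and C7-C9 drops to a single bond. One bond breaks, and the other three change their order.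

The step drawn here, read from left to right, is an electrocyclic ring opening of a cyclobutenone to a vinylketene.

We want three things from this path: how high the top stands, where along the path it lies, and how many stages the path has. Before any number, let us recall what a forecaster made of the drawings alone. The forecaster reasoned that the methoxy group on C9 would act as a donor at the transition state, and it expected the barrier to be somewhat lowered by this group. The forecaster judged that the vinylketene would lie not much below the cyclobutenone, so the transition state should sit midway along the path. The forecaster argued that the breaking of the ring bond and the shift of the pi bonds would belong to a single event, so the path should run in one stage.

Now we walk the path from the reactant end toward the product end. Barriers are counted from the minimum at the reactant end of the path; unless something else is named they are given in electronic energy, in the gas phase, at B3LYP-D3(BJ)/def2-SVP. Bond orders are Wiberg bond orders in the IAO basis. The bond to keep our eye on is C5-C1, the one that breaks. On the climb, at 26% of the stretch of the path in which the bonds change the electronic energy at B3LYP-D3(BJ)/def2-SVP in the gas phase is 17.4 kcal/mol above the minimum at the reactant end of the path, with C5-C1 at 1.88 Å (bond order 0.67).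

How high does the climb go? The calculation gives the step a 24.0 kcal/mol barrier in electronic energy above the minimum at the reactant end of the path at B3LYP-D3(BJ)/def2-SVP in the gas phase. Right beside it we write a 26.6 kcal/mol barrier in electronic energy above the minimum at the reactant end of the path at ωB97M-V/def2-TZVP//B3LYP-D3(BJ)/def2-SVP in the gas phase. The blind forecast of 27.0 kcal/mol for the barrier in electronic energy above the minimum at the reactant end of the path at B3LYP-D3(BJ)/def2-SVP in the gas phase was 3.0 kcal/mol too high.

Where along the path does the top lie? The transition state comes at 55% of the stretch of the path in which the bonds change. The blind forecast that the transition state would be central does not hold: judged by how far the bond changes have come, the transition state is late. What of the shape of the whole path? The forecast that the path would run in one stage holds: the path runs in one stage.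

At the top we look at the ring bond again: at 55% of the stretch of the path in which the bonds change the electronic energy at B3LYP-D3(BJ)/def2-SVP in the gas phase is 24.0 kcal/mol above the minimum at the reactant end of the path, with C5-C1 at 2.19 Å (bond order 0.36). The point at 55% of that stretch is not the path's end: its energy stands 17.4 kcal/mol above the minimum at the product end of the path. The step as a whole carries a 6.6 kcal/mol reaction energy in electronic energy between the minima at the two ends of the path at B3LYP-D3(BJ)/def2-SVP in the gas phase. At this level the vinylketene thus lies above the cyclobutenone, rather than slightly below it as the forecaster had judged.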